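What happens in this step, `C[C:3]1=[C:1](c2ccncc2)[CH2:9][N:7]=[N:8][CH2:6]1>>C[C:3]([C:1](c1ccncc1)=[CH2:9])=[CH2:6].[N:7]#[N:8]`, and how much room do I allow on a barrier of its kind?

Start with the groups on the ring as drawn. A methyl group sits on C3, and a pyridine ring sits on C1, joined through the carbon opposite its own nitrogen. The step drawn here, read from left to right, is a retro-Diels-Alder loss of dinitrogen from a 3,6-dihydropyridazine to a diene.

Now take the reactant, `C[C:3]1=[C:1](c2ccncc2)[CH2:9][N:7]=[N:8][CH2:6]1`, atom by atom. It holds one six-membered ring with two double bonds, and no atom in it carries a formal charge. Going round from C1, the ring runs to C9, N7, N8, C6 and C3, and back to C1. The double bonds are N7-N8 and C1-C3. C9 and C6 are methylene carbons, each with two hydrogens. Each stands between a ring nitrogen and one of the two substituted alkene carbons: C9 is joined to C1, the carbon with the pyridine ring, and C6 is joined to C3, the carbon with the methyl group. N7 and N8 bear no hydrogen and no substituent.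

Two bonds break in this step: C9-N7 and C6-N8. They are the two links between the nitrogen pair and the carbons, so N7 and N8 leave as dinitrogen, `[N:7]#[N:8]`, in which N7-N8 rises to a triple bond. The four carbons stay joined in an open chain, `[CH2:6]=[C:3](C)[C:1](=[CH2:9])c1ccncc1`. In it C9-C1 rises to a double bond, C3-C6 rises to a double bond, and C1-C3 drops to a single bond. C1 keeps the pyridine ring, C3 keeps the methyl group, and C9 and C6 are now terminal methylene ends.

The geometries come from B3LYP-D3(BJ)/def2-SVP; the barriers, electronic energies in the gas phase, count from the reactant at its lowest located minimum. Between M06-2X/def2-TZVP and ωB97M-V/def2-TZVP this step's barrier moves by +1.1 kcal/mol: from 13.4 kcal/mol to 14.5 kcal/mol. The class's own record, 326 steps computed alike: a median move of +1.1 kcal/mol, eight of ten from +0.9 kcal/mol to +1.5 kcal/mol: this step lies inside that span. The barrier at M06-2X/def2-TZVP with the class's median added came within 0.4 kcal/mol of the barrier at ωB97M-V/def2-TZVP in eight of ten or more of these steps: allow for as much on a next step of the class. For this step the sum is 14.5 kcal/mol and the barrier at ωB97M-V/def2-TZVP 14.5 kcal/mol: 0.0 kcal/mol apart, within the allowance.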